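`C1CC1[N+:1](=[CH2:9])[O-:8].N#CC[C:3]#[CH:2]>>N#CC[C:3]1=[CH:2][O:8][N:1](C2CC2)[CH2:9]1`

`C1CC1[N+:1](=[CH2:9])[O-:8].FC(F)[C:3]#[CH:2]>>FC(F)[C:3]1=[CH:2][O:8][N:1](C2CC2)[CH2:9]1`

One class holds both reactions shown: taken from left to right as drawn, either one is a 1,3-dipolar cycloaddition of a nitrone to an alkyne.

The cyanomethyl member and the difluoromethyl member share one left-hand partner, the nitrone `[CH2:9]=[N+:1]([O-:8])C1CC1`, in which N1 carries a cyclopropyl group, a double bond to the methylene carbon C9 and the oxygen O8. The second partner is in each case a terminal alkyne with the triple bond C3-C2 and hydrogen on C2: `[CH:2]#[C:3]CC#N` in the cyanomethyl member, `[CH:2]#[C:3]C(F)F` in the difluoromethyl member. On the right-hand side of each reaction stands one molecule, `N#CC[C:3]1=[CH:2][O:8][N:1](C2CC2)[CH2:9]1` and `FC(F)[C:3]1=[CH:2][O:8][N:1](C2CC2)[CH2:9]1` respectively, built on a five-membered ring of N1, O8, C2, C3 and C9. Two bonds are new in both: C9-C3 forms and O8-C2 forms. C9-N1 drops to a single bond, C3-C2 is a double bond on the right-hand side, and the formal charges on N1 and O8 are gone. The one group that differs is the substituent on C3: cyanomethyl in one member, difluoromethyl in the other. On the left-hand side it sits on an alkyne carbon, on the right-hand side on a ring carbon; on both sides that carbon is C3, an atom whose bonds change, and the group's attaching carbon is joined directly to it. The cyano group and the two fluorine atoms stand on that attaching carbon, one atom removed from C3.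

Structures are not part of the comparison: reactants and products are those of B3LYP-D3(BJ)/def2-SVP, and so are the harmonic frequencies; which member has the lower, that is the more negative, reaction energy is said only for differences above 1.0 kcal/mol; the reaction energies compared come from the single level B3LYP-D3(BJ)/def2-SVP, for the gas phase; a reaction energy is, for both members, the difference between the separate, relaxed molecules of the two sides, left-hand side subtracted from right-hand side; zero-point correction means adding, for each molecule, the energy that its harmonic vibrations keep at absolute zero.

In electronic energy the reaction energy of the cyanomethyl member is -52.5 kcal/mol and that of the difluoromethyl member -56.4 kcal/mol, so that the difluoromethyl member lies 3.9 kcal/mol lower.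

For the reaction energy in the zero-point-corrected energy the calculation returns -48.4 kcal/mol for the cyanomethyl member and -52.4 kcal/mol for the difluoromethyl member: the difluoromethyl member is lower in reaction energy by 4.0 kcal/mol.

The difluoromethyl member's reaction energy less the cyanomethyl member's equals the energy of an exchange on paper, in which the difluoromethyl member's reaction runs forwards and the cyanomethyl member's backwards.

The shifts from electronic energy to the zero-point-corrected energy are +4.1 kcal/mol (the cyanomethyl member) and +4.0 kcal/mol (the difluoromethyl member); the difference reads -3.9 kcal/mol in electronic energy and -4.0 kcal/mol in the zero-point-corrected energy and so changes by 0.1 kcal/mol.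

Within the class (301 counted pairs from 307 reactions), this change of the kind of energy shifts a reaction energy by 4.0 kcal/mol and the difference within a pair by 0.2 kcal/mol, median sizes; in eight pairs out of ten the difference changes by at most 0.4 kcal/mol; a lower member is named in electronic energy in 193 pairs; in the zero-point-corrected energy that member stays lower in 187, gives way in none, and the call is too close in 6; that count includes this pair.

For one more pair from the class, take the difference as it stands in electronic energy and use that value in the zero-point-corrected energy: eight pairs out of ten stay within 0.4 kcal/mol; the ranking is kept in 187 of 193 ranked pairs; one reaction energy alone shifts by 4.0 kcal/mol in the median, at least double the 0.2 kcal/mol of a difference; the counts compare one setting with the other and give no verdict on the harmonic treatment.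

The rule, applied to this pair, misses by 0.1 kcal/mol, within the 0.4 kcal/mol allowed; and the difluoromethyl member keeps the lower reaction energy from electronic energy to the zero-point-corrected energy.

How often such an estimate holds was counted on some computed cases of the class; for further cases it may hold less often.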